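Question: for the rearrangement `C[NH:2][CH2:7][NH:9][C:4](O)=[CH2:5]>>C[NH:2][CH2:5]/[C:4](O)=[NH+:9]\[CH2-:7]`, how high is the barrier, and by how much does the number move when the saddle point and its minima are re-evaluated at other levels?

Answer: Begin with the bonds. N2-C5 forms and C7-N2 breaks. The methylamino nitrogen N2 therefore leaves the methylene carbon C7 and ends on C5, the terminal carbon of the alkene in `[CH2:5]=[C:4](O)[NH:9][CH2:7][NH:2]C`. As drawn, C4-C5 drops to a single bond, and C4 is then doubly bonded to N9. In the product `[CH2-:7]/[NH+:9]=[C:4](/O)[CH2:5][NH:2]C` the nitrogen N9 carries a formal positive charge and C7, still attached to N9, a formal negative charge; the reactant is drawn with neutral atoms throughout. At the saddle point the reacting atoms N2, C7, N9, C4 and C5 form a ring of five atoms.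

Two things are open. What does it cost to move N2 across this ring? What does the charge-separated product cost against the reactant? A convention comes before any number: energies are given in electronic energy at B3LYP-D3(BJ)/def2-SVP in the gas phase, unless something else is named, and a barrier is counted from the minimum at the reactant end of the path.

On its own geometries, the optimisation level yields a barrier in electronic energy above the minimum at the reactant end of the path at B3LYP-D3(BJ)/def2-SVP in the gas phase that comes to 75.4 kcal/mol. For the step as a whole it yields a reaction energy in electronic energy between the minima at the two ends of the path at B3LYP-D3(BJ)/def2-SVP in the gas phase that comes to 38.6 kcal/mol.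

Now the other levels, each as a single point on these optimised structures. The nearest in name is the one with the dispersion term left out, and there the calculation finds a barrier in electronic energy above the minimum at the reactant end of the path at B3LYP/def2-SVP//B3LYP-D3(BJ)/def2-SVP in the gas phase that comes to 77.4 kcal/mol. Read as a shift, at B3LYP-D3(BJ)/def2-SVP, in electronic energy, the D3(BJ) dispersion term lowers the barrier, counted from the minimum at the reactant end of the path, by 2.0 kcal/mol. The product end at that level comes with a reaction energy in electronic energy between the minima at the two ends of the path at B3LYP/def2-SVP//B3LYP-D3(BJ)/def2-SVP in the gas phase that comes to 38.9 kcal/mol.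

Next in line is the level that returns a barrier in electronic energy above the minimum at the reactant end of the path at M06-2X/def2-TZVP//B3LYP-D3(BJ)/def2-SVP in the gas phase that comes to 73.5 kcal/mol. Against the starting value, going from B3LYP-D3(BJ)/def2-SVP to M06-2X/def2-TZVP//B3LYP-D3(BJ)/def2-SVP, in electronic energy in the gas phase, lowers the barrier, counted from the minimum at the reactant end of the path, by 1.8 kcal/mol. Its energy for the whole step is a reaction energy in electronic energy between the minima at the two ends of the path at M06-2X/def2-TZVP//B3LYP-D3(BJ)/def2-SVP in the gas phase that comes to 43.1 kcal/mol.

One level remains, and it has a barrier in electronic energy above the minimum at the reactant end of the path at ωB97M-V/def2-TZVP//B3LYP-D3(BJ)/def2-SVP in the gas phase that comes to 72.8 kcal/mol. The product is reached there with a reaction energy in electronic energy between the minima at the two ends of the path at ωB97M-V/def2-TZVP//B3LYP-D3(BJ)/def2-SVP in the gas phase that comes to 44.6 kcal/mol. As for the shift, going from B3LYP-D3(BJ)/def2-SVP to ωB97M-V/def2-TZVP//B3LYP-D3(BJ)/def2-SVP, in electronic energy in the gas phase, lowers the barrier, counted from the minimum at the reactant end of the path, by 2.6 kcal/mol.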